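One bond has to be made and two have to be broken in `C[N+:9](C)(C)[N-:2][C:4](=[O:6])[c:3]1c(F)c(F)c(F)c(F)c1F>>C[N:9](C)C.Fc1c(F)c(F)[c:3]([N:2]=[C:4]=[O:6])c(F)c1F`: C3-N2 forms, C3-C4 breaks and N2-N9 breaks. Start with what each atom carries on the left. N9 holds three methyl groups and a formal positive charge, and N2, bonded to it, holds a formal negative charge. N2 is also bonded to C4, the carbonyl carbon, and C4 is bonded to C3, a carbon of a six-membered ring with five fluorine atoms on it. On the right, N9 has gone off as the neutral amine with its three methyl groups still on. C3 is now bonded to N2, and C4-N2 rises to a double bond, which gives an isocyanate. O6 stays bonded to C4 on both sides.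

As drawn, from left to right, this step is a Curtius-type rearrangement of an N-acyl aminimide, the carbon group passing from the acyl carbon to nitrogen as the tertiary amine leaves.

Anyone who wants that isocyanate has some plain questions. How high is the barrier for this one step? How much energy separates the two sides? And how far does each number differ from level to level, given that a barrier in a paper is always a barrier at some level?

The saddle point and the minima on both sides were optimised at B3LYP-D3(BJ)/def2-SVP in the gas phase. The other two levels are single points on those structures.

Unless something else is named, an energy here is an electronic energy at B3LYP-D3(BJ)/def2-SVP in the gas phase, and a barrier is counted from the reactant at its lowest located minimum. The calculation puts the step at a 32.2 kcal/mol barrier in electronic energy above the reactant at its lowest located minimum at B3LYP-D3(BJ)/def2-SVP in the gas phase. The whole change comes with a -17.2 kcal/mol reaction energy in electronic energy between the separate, relaxed molecules of the two sides at B3LYP-D3(BJ)/def2-SVP in the gas phase.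

The first of the other levels is M06-2X/6-31G(d). Here the step shows a 37.4 kcal/mol barrier in electronic energy above the reactant at its lowest located minimum at M06-2X/6-31G(d)//B3LYP-D3(BJ)/def2-SVP in the gas phase. The whole change now comes with a -11.7 kcal/mol reaction energy in electronic energy between the separate, relaxed molecules of the two sides at M06-2X/6-31G(d)//B3LYP-D3(BJ)/def2-SVP in the gas phase. Set against B3LYP-D3(BJ)/def2-SVP, M06-2X/6-31G(d)//B3LYP-D3(BJ)/def2-SVP raises the barrier, counted from the reactant at its lowest located minimum, by 5.2 kcal/mol, both in electronic energy in the gas phase.

The remaining single point uses ωB97X-D/def2-TZVP. The step there shows a 36.2 kcal/mol barrier in electronic energy above the reactant at its lowest located minimum at ωB97X-D/def2-TZVP//B3LYP-D3(BJ)/def2-SVP in the gas phase. For the whole change, this single point has a -16.7 kcal/mol reaction energy in electronic energy between the separate, relaxed molecules of the two sides at ωB97X-D/def2-TZVP//B3LYP-D3(BJ)/def2-SVP in the gas phase. Set against B3LYP-D3(BJ)/def2-SVP, ωB97X-D/def2-TZVP//B3LYP-D3(BJ)/def2-SVP raises the barrier, counted from the reactant at its lowest located minimum, by 4.0 kcal/mol, both in electronic energy in the gas phase.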